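In the step `c1ccc(COc2cc3n(n2)CCC[C:6]3=[O:2])cc1.[RuH2:4]<-1<-2(<-[C-]#[O+])<-[P](C(C)C)(CC[NH:1]1CC[P]2(C(C)C)C(C)C)C(C)C>>c1ccc(COc2cc3n(n2)CCC[C@@H:6]3[O-:2])cc1.[RuH+:4]<-1<-2(<-[C-]#[O+])<-[P](C(C)C)(C(C)C)CC[NH:1]2CC[P]1(C(C)C)C(C)C`, in the drawing C6-H4 forms, and Ru4-H4 breaks. What happens here is the shift of a hydride from a pincer complex of ruthenium to a carbonyl group, as far as the ion pair. In the drawing an arrow marks a bond for which the ligand gives both electrons. The neural network potential OrbMol v2 gave energies and structures. In the starting complex Ru4 holds carbon monoxide and an amine pincer with two diisopropylphosphino arms. Ru4 also carries a further hydride besides H4, and H1 sits on the amine nitrogen N1. The acceptor is a ketone: C6 carries O2 and belongs to a ring fused to a pyrazole with a benzyloxy group. The two drawn molecules form a single complex at the start.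

The forecaster had the structures, the type of step, the method and a remark on the start, but no number. The forecaster judged H4 strongly activated by the other hydride on Ru4, a powerful donor, and reasoned that the phosphine arms and the amine kept the metal basic despite the withdrawing carbon monoxide. It expected H1 to hydrogen-bond to O2 already at the start, pre-organising the ketone and stabilising the developing alkoxide, and it therefore counted the barrier from a bound pair. It judged the ketone a moderate acceptor, as the electron-rich pyrazole reduced the electrophilicity of C6 and lost conjugation once that centre pyramidalised, while the ring offered only mild hindrance. It accordingly expected a barrier slightly above that of a simple activated ketone, yet still low. It reasoned that separating charge, normally costly, was largely repaid here, as the ions stayed in contact and the alkoxide could approach the vacated site on Ru4, and it expected an almost thermoneutral step, slightly downhill. From these two estimates it judged the saddle point fairly central, perhaps slightly early, with C6-H4 still long and Ru4-H4 only modestly stretched.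

How large is the barrier, and where does the step end? OrbMol v2 was fitted to ωB97M-V/def2-TZVPD, and a small network taught at that level on similar steps corrected the electronic energies. Electronic energies contain no zero-point energy, and a hydrogen moves in this step. Values are gas-phase electronic energy, counted from the starting form. The step passes through a saddle point 10.4 kcal/mol above the start. The barrier is counted from one arrangement and conformer of the partners, and a lower one may exist. For the barrier the guess came to 9.0 kcal/mol, 1.4 kcal/mol too low. Counted from the start, the final form is 8.0 kcal/mol higher. The guess of -1.0 kcal/mol for the end minus the start proved 9.0 kcal/mol too low. The final form then faces 2.4 kcal/mol for the reverse step. In one direction, forward or back, the barrier is near the method's error.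

What does the saddle point look like? C6-H4 is 1.57 Å in the transition state. The forecast of 1.60 Å for C6-H4 in the transition structure proved 0.03 Å too long. Ru4-H4 is 1.78 Å at the transition state. The guess for Ru4-H4 at the transition state, 1.83 Å, came out 0.05 Å too long. At the transition state the angle Ru4-H4-C6 comes to 143°. Which contact links the amine to the ketone? O2···H1 reads 1.92 Å at the transition state, and N1-H1 stands at 1.03 Å at the transition state. Bond lengths at the start and the end are left out, as too few were checked. The step ends at an ion pair, in which O2 is held by H1 on N1. The drawing leaves it out, but at the end H4 is still held by Ru4 as well.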